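Notes to self on a pair that differs in one group. Start from the drawings. The amino member is `N[C:1](N)=[C:3](N)C[C:4](=O)[OH:5]`, the hydrogen member is `N[C:1](N)=[CH:3]C[C:4](=O)[OH:5]`. In each, C1 carries two amino groups and is double-bonded to C3; a methylene group links C3 to the carboxyl carbon C4, which bears the hydroxyl oxygen O5. The varied group sits directly on C3, an atom that takes on a new bond. For the amino member the whole step reads `N[C:1](N)=[C:3](N)C[C:4](=O)[OH:5]>>N[C:1](N)([OH:5])[C:3]1(N)C[C:4]1=O`. C4-C3 forms and gives a three-membered ring ketone. C1-O5 forms while C4-O5 breaks, so the hydroxyl group moves from C4 to C1. C1-C3 drops to a single bond. The reacting atoms make a ring of four atoms at the saddle point.

From the structures alone, the forecaster reasoned that an amino group on C3 is conjugated with the double bond in the reactant. It reasoned that C3 must pyramidalise on ring closure, and that the amino lone pair would give up this conjugation with nothing comparable in return. The forecaster pictured the developing positive character on C1, away from the varied group. It thought that lone pairs of the amino groups on neighbouring ring atoms would repel each other, and that a hydrogen on C3 would carry none of these penalties. The forecaster expected a partial offset from added electron density on the attacking carbon, a premise that is probably mistaken, since an amino group on C3 donates to the far carbon, C1, rather than to C3. The forecaster therefore expected the hydrogen member to react over the lower barrier.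

Convention for what follows: unless something else is named, an energy here is an electronic energy at ωB97M-V/def2-TZVP on geometries from B3LYP-D3(BJ)/def2-SVP in the gas phase, and a barrier is counted from the minimum at the reactant end of the path. On the ranking, the blind forecast that the hydrogen member would have the lower barrier does not hold: the barrier in electronic energy above the minimum at the reactant end of the path at ωB97M-V/def2-TZVP//B3LYP-D3(BJ)/def2-SVP in the gas phase for the hydrogen member, 69.5 kcal/mol, is higher than that for the amino member, 68.1 kcal/mol. The blind forecast of 3.0 kcal/mol for the gap by which the hydrogen member would lie below the other, both barriers taken in electronic energy above the minimum at the reactant end of the path at ωB97M-V/def2-TZVP//B3LYP-D3(BJ)/def2-SVP in the gas phase, came out 4.4 kcal/mol too large. Put as one difference, the barrier in electronic energy above the minimum at the reactant end of the path at ωB97M-V/def2-TZVP//B3LYP-D3(BJ)/def2-SVP in the gas phase of the amino member lies 1.4 kcal/mol below that of the hydrogen member.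

Now the saddle points, bond by bond, starting at the substituted carbon. A definition beforehand: bond orders are Wiberg bond orders in the IAO basis, at B3LYP-D3(BJ)/def2-SVP. C3 is one end of the ring-closing bond, and at the transition state of the amino member, C1-O5 is less advanced than C4-C3, while at the transition state of the amino member, C4-C3 is further along than C4-O5. In the other molecule C4-C3 is further along than C1-O5 at the transition state of the hydrogen member, and at the transition state of the hydrogen member, C4-C3 is further along than C4-O5. Side by side, the two members are about the same in the C4-C3 distance, the C1-O5 distance, the share of its change in bond order that C4-C3 has made, the share of its change in bond order that C1-O5 has made and the share of its change in bond order that C4-O5 has made, all at the transition state. The optimised geometries separate at the bond that lets the hydroxyl group go: C4-O5 at the transition state of the hydrogen member, 1.85 Å, is longer than that bond at the transition state of the amino member, 1.81 Å. As for where the saddle point lies along the path, the transition state is late in both members. Where the step ends: the reaction energy in electronic energy between the minima at the two ends of the path at ωB97M-V/def2-TZVP//B3LYP-D3(BJ)/def2-SVP in the gas phase for the hydrogen member, 42.6 kcal/mol, is higher than that for the amino member, 38.8 kcal/mol.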